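Start with what the drawing alone can tell: `C[C@@:8]1(c2ccccc2F)[CH:9]=[CH:4][CH2:1][S:7]1(=O)=O>>C/[C:8](c1ccccc1F)=[CH:9]/[CH:4]=[CH2:1].O=[S:7]=O`. C8 carries a methyl group and an aryl ring with a fluorine in the ortho position, and it is bonded to S7 and C9. C1 is a plain methylene bonded to S7 and C4. S7 bears two oxygens. The ring has five members. What changes in the drawing? C8-S7 and C1-S7 break, C9-C4 drops to a single bond, C8-C9 rises to a double bond, and C4-C1 rises to a double bond. As drawn, from left to right, this step is a cheletropic loss of sulfur dioxide from a 3-sulfolene to a diene.

What might decide the height of the barrier? The forecaster reasoned that the groups on C8 mattered most. It reasoned that the methyl group and the aryl ring would weaken C8-S7 by donating electrons. They should also stabilise partial positive or radical character at C8. The aryl ring was thought to begin conjugating with the forming diene. To the forecaster, the ortho fluorine was too remote to add more than a slight inductive pull. The forecaster expected C1-S7 to behave as in the parent system. The forecaster concluded that the barrier should lie below that of an unsubstituted ring.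

And the far end of the path? The forecaster reasoned that electronic energy alone would leave the step uphill. It argued that breaking two carbon-sulfur bonds would cost more than the new carbon-carbon pi bond and sulfur dioxide would return. It expected conjugation with the aryl ring in the diene to reduce that cost somewhat.

A barrier means nothing until we know which energy is counted, and from where. Unless something else is named, an energy here is an electronic energy at ωB97M-V/def2-TZVP on geometries from B3LYP-D3(BJ)/def2-SVP in the gas phase, and a barrier is counted from the reactant at its lowest located minimum. The calculation arrives at a barrier in electronic energy above the reactant at its lowest located minimum at ωB97M-V/def2-TZVP//B3LYP-D3(BJ)/def2-SVP in the gas phase that comes to 31.3 kcal/mol. On the height of the climb: the blind forecast of 31.0 kcal/mol for the barrier in electronic energy above the reactant at its lowest located minimum at ωB97M-V/def2-TZVP//B3LYP-D3(BJ)/def2-SVP in the gas phase was 0.3 kcal/mol too low, which counts as a hit.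

Is that the only number one can quote for this saddle point? Next in line stands a barrier in electronic energy with zero-point energy above the reactant at its lowest located minimum at ωB97M-V/def2-TZVP//B3LYP-D3(BJ)/def2-SVP in the gas phase that comes to 29.1 kcal/mol. Enthalpy comes with a barrier in enthalpy above the reactant at its lowest located minimum at ωB97M-V/def2-TZVP//B3LYP-D3(BJ)/def2-SVP in the gas phase that comes to 29.7 kcal/mol. Free energy brings a barrier in free energy (harmonic, 1 atm) above the reactant at its lowest located minimum at ωB97M-V/def2-TZVP//B3LYP-D3(BJ)/def2-SVP in the gas phase that comes to 27.7 kcal/mol. Treating the low modes differently yields a barrier in free energy (low modes after Grimme, 1 atm) above the reactant at its lowest located minimum at ωB97M-V/def2-TZVP//B3LYP-D3(BJ)/def2-SVP in the gas phase that comes to 28.1 kcal/mol.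

One choice remains to be checked. The standard state says at which pressure or concentration every species is taken to stand when its free energy is quoted. On the concentration scale, the harmonic treatment brings a barrier in free energy (harmonic, 1 M) above the reactant at its lowest located minimum at ωB97M-V/def2-TZVP//B3LYP-D3(BJ)/def2-SVP in the gas phase that comes to 27.7 kcal/mol. The Grimme treatment carries a barrier in free energy (low modes after Grimme, 1 M) above the reactant at its lowest located minimum at ωB97M-V/def2-TZVP//B3LYP-D3(BJ)/def2-SVP in the gas phase that comes to 28.1 kcal/mol.

Where does the step lead? The path ends with a 10.4 kcal/mol reaction energy in electronic energy between the minima at the two ends of the path at ωB97M-V/def2-TZVP//B3LYP-D3(BJ)/def2-SVP in the gas phase. Beside it stands a 0.5 kcal/mol reaction energy in electronic energy between the minima at the two ends of the path at B3LYP-D3(BJ)/def2-SVP in the gas phase. Last comes a 12.5 kcal/mol reaction energy in electronic energy between the separate, relaxed molecules of the two sides at ωB97M-V/def2-TZVP//B3LYP-D3(BJ)/def2-SVP in the gas phase. The blind forecast of 14.0 kcal/mol for the reaction energy in electronic energy between the separate, relaxed molecules of the two sides at ωB97M-V/def2-TZVP//B3LYP-D3(BJ)/def2-SVP in the gas phase was 1.5 kcal/mol too high, which counts as a hit.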